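Look first at what sits on the reacting atoms. The alkene `[CH2:7]=[CH:4]C` has a methyl group on C4, and its other alkene carbon, C7, is a methylene end. The partner `C[CH:9]([OH:3])[NH:1]O` has a busy carbon, C9: it carries a methyl group, the hydroxyl oxygen O3 with its hydrogen H3, and the nitrogen N1, which bears a hydroxyl group of its own.

Now compare the two sides as drawn. H3 moves from O3 to C7, so C7-H3 forms and H3-O3 breaks. N1 moves from C9 to C4, so C4-N1 forms and N1-C9 breaks. C9-O3 rises to a double bond, giving `C[CH:9]=[O:3]`, and C4-C7 drops to a single bond, giving `C[CH:4]([CH3:7])[NH:1]O`. All of this happens in the same step, and at the saddle point the reacting atoms form a ring of six atoms: C7, H3, O3, C9, N1 and C4.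

The saddle point and the minima on both sides were optimised at B3LYP-D3(BJ)/def2-SVP, in gas phase. Every other level here is a single point on those geometries. Any barrier I read in a paper belongs to some level, so I want to see this one level by level. How high is the barrier at the geometry's own level? What does each other level give for the barrier and the reaction energy, and what is the shift?

Energies are given in electronic energy at B3LYP-D3(BJ)/def2-SVP in the gas phase, unless something else is named, and a barrier is counted from the separated molecules. On that footing the calculation arrives at a barrier of 26.9 kcal/mol in electronic energy above the separated molecules at B3LYP-D3(BJ)/def2-SVP in the gas phase. Beside it stands a reaction energy in electronic energy between the separate, relaxed molecules of the two sides at B3LYP-D3(BJ)/def2-SVP in the gas phase that comes to -8.9 kcal/mol.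

Take B3LYP/def2-SVP next, on those same structures. Here the step has a barrier of 33.7 kcal/mol in electronic energy above the separated molecules at B3LYP/def2-SVP//B3LYP-D3(BJ)/def2-SVP in the gas phase. For the two sides there is a reaction energy in electronic energy between the separate, relaxed molecules of the two sides at B3LYP/def2-SVP//B3LYP-D3(BJ)/def2-SVP in the gas phase that comes to -8.5 kcal/mol. Going from B3LYP-D3(BJ)/def2-SVP to B3LYP/def2-SVP//B3LYP-D3(BJ)/def2-SVP, in electronic energy in the gas phase, raises the barrier, counted from the separated molecules, by 6.8 kcal/mol.

Then comes M06-2X/def2-TZVP. The step now shows a barrier of 35.6 kcal/mol in electronic energy above the separated molecules at M06-2X/def2-TZVP//B3LYP-D3(BJ)/def2-SVP in the gas phase. With it goes a reaction energy in electronic energy between the separate, relaxed molecules of the two sides at M06-2X/def2-TZVP//B3LYP-D3(BJ)/def2-SVP in the gas phase that comes to -5.5 kcal/mol. Going from B3LYP-D3(BJ)/def2-SVP to M06-2X/def2-TZVP//B3LYP-D3(BJ)/def2-SVP, in electronic energy in the gas phase, raises the barrier, counted from the separated molecules, by 8.8 kcal/mol.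

One single point remains. It yields a barrier of 35.4 kcal/mol in electronic energy above the separated molecules at ωB97M-V/def2-TZVP//B3LYP-D3(BJ)/def2-SVP in the gas phase. For the two sides it yields a reaction energy in electronic energy between the separate, relaxed molecules of the two sides at ωB97M-V/def2-TZVP//B3LYP-D3(BJ)/def2-SVP in the gas phase that comes to -7.0 kcal/mol. Going from B3LYP-D3(BJ)/def2-SVP to ωB97M-V/def2-TZVP//B3LYP-D3(BJ)/def2-SVP, in electronic energy in the gas phase, raises the barrier, counted from the separated molecules, by 8.5 kcal/mol.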